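`C[Si](C)(C)C[C@@H:9]1[CH2:7][C:3](=O)[CH2:8]1`

Start with the drawing. C3 is the carbonyl carbon of a ketone, and it is bonded to the two methylenes C7 and C8. C9 bonds to both of those methylenes and closes the ring, which leaves C3 and C9 across from each other with no bond between them. The ring is four-membered. C9 is the one substituted ring carbon: it bears the trimethylsilylmethyl group, with a single methylene between the silicon and the ring. The carbonyl oxygen stays on C3 throughout.

The reaction as drawn: `C[Si](C)(C)C[C@@H:9]1[CH2:7][C:3](=O)[CH2:8]1>>C[Si](C)(C)C[CH:9]=[CH2:8].O=[C:3]=[CH2:7]`.

As drawn, from left to right, this step is a [2+2] cycloreversion of a cyclobutanone to a ketene and an alkene.

Now the bookkeeping. Two bonds break: C7-C9, at the substituted carbon, and C8-C3, at the carbonyl carbon. C7-C3 rises to a double bond, and C9-C8 rises to a double bond. Note to self: C7 and C8 are both ring methylenes and easy to swap. C7 leaves with C3 and the oxygen in the ketene, `C=C=O`. C8 leaves with C9 and the silyl group in the alkene, `C=CC[Si](C)(C)C`.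

What would one expect from these structures alone? The forecaster reasoned that breaking two carbon-carbon single bonds to make a ketene would be strongly uphill, and it expected a late transition state with both breaking bonds already long. The forecaster argued that in the forward direction the bond to the central ketene carbon would form first. C8-C3 should then persist longest, and C7-C9 should loosen first. The forecaster also reasoned that positive character would build at C9 once C7-C9 stretched. The carbon-silicon bond next door should then donate into that empty orbital, and this should reinforce the same order. The forecaster pictured one transition state on a path that would run in two stages: the elongation of C7-C9 with a twisted arrangement, then the rupture of C8-C3 as the ketene unfolded. The forecaster judged the barrier from that of the unsubstituted ring, and it expected the silicon stabilization to take something off.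

Now the path, from the reactant end onward. Barriers are counted from the minimum at the reactant end of the path; unless something else is named they are given in electronic energy, in the gas phase, at B3LYP-D3(BJ)/def2-SVP. By bond order is meant the Wiberg bond order in the IAO basis, by charge the IAO charge.

The place to look on the climb is the pair of ring bonds that have to go: at 27% of the stretch of the path in which the bonds change the electronic energy at B3LYP-D3(BJ)/def2-SVP in the gas phase is 34.7 kcal/mol above the minimum at the reactant end of the path, with C7-C9 at 2.19 Å (bond order 0.64), C8-C3 at 1.55 Å (0.90).

Where along the path does the top lie? The transition state lies at 58% of the stretch of the path in which the bonds change. For the position of that point: the blind forecast that the transition state would be late does not hold: judged by how far the bond changes have come, the transition state is central.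

And how high is it? The saddle point comes with a barrier in electronic energy above the minimum at the reactant end of the path at B3LYP-D3(BJ)/def2-SVP in the gas phase that comes to 41.0 kcal/mol. Beside it stands a barrier in electronic energy above the minimum at the reactant end of the path at ωB97M-V/def2-TZVP//B3LYP-D3(BJ)/def2-SVP in the gas phase that comes to 47.4 kcal/mol. On the barrier, the blind forecast of 52.0 kcal/mol for the barrier in electronic energy above the minimum at the reactant end of the path at B3LYP-D3(BJ)/def2-SVP in the gas phase was 11.0 kcal/mol too high.

Next, do the two ring bonds go together or one after the other? Each has its own mark on the path: C7-C9 is half changed at 38% of the stretch of the path in which the bonds change, and C8-C3 is half changed at 68% of that stretch. And at the top itself? At the transition state, C8-C3 is less advanced than C7-C9. The blind forecast that C7-C9 would change before C8-C3 along the path holds: along the path C7-C9 changes before C8-C3.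

What about the profile as a whole? Here the word goes to the calculation: the forecast that the path would run in two stages does not hold: the path runs in one stage.

Once more the same two ring bonds, now on the far side of the saddle point: at 75% of the stretch of the path in which the bonds change the electronic energy at B3LYP-D3(BJ)/def2-SVP in the gas phase is 38.4 kcal/mol above the minimum at the reactant end of the path, with C7-C9 at 2.78 Å (bond order 0.07), C8-C3 at 1.98 Å (0.35).

At 75% of that stretch the path is not yet at its end: the energy there lies 17.3 kcal/mol above the minimum at the product end of the path. The step as drawn comes with a reaction energy in electronic energy between the minima at the two ends of the path at B3LYP-D3(BJ)/def2-SVP in the gas phase that comes to 21.1 kcal/mol.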